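The alkyne `[CH:2]#[C:1]C(F)F` carries a difluoromethyl group on C1 and a hydrogen on C2. The diazo compound `[CH2:4]=[N+:7]=[N-:5]` has a methylene end, C4, and a terminal nitrogen, N5, joined through the central nitrogen N7. The step as drawn is `[CH2:4]=[N+:7]=[N-:5].FC(F)[C:1]#[CH:2]>>FC(F)[C:1]1=[CH:2][N:5]=[N:7][CH2:4]1`. As drawn, from left to right, this step is a 1,3-dipolar cycloaddition of a diazo compound to an alkyne. C4-C1 and N5-C2 are the two new bonds, which places C4 on the carbon bearing the difluoromethyl group and N5 on the carbon bearing the hydrogen. The product `FC(F)[C:1]1=[CH:2][N:5]=[N:7][CH2:4]1` is a ring of five atoms with a carbon-carbon double bond and a nitrogen-nitrogen double bond, and C4 keeps its two hydrogens.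

The forecaster reasoned from the structures that the difluoromethyl group would lower the empty pi orbital of the alkyne. It reasoned that the addition should then be faster than with an unactivated alkyne. The forecaster judged the group a weaker activator than a carbonyl or cyano group. It argued that the alkyne would have to bend and that the dipole would have to lose some delocalization. The forecaster concluded that the barrier should sit a bit below that of a plain alkyne. The forecaster reasoned that two pi bonds would be traded for two new sigma bonds. It expected little pi energy to be lost overall, since the product would keep two double bonds. It assumed that fluorine would do little to change the outcome. The forecaster concluded that the step should be exothermic.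

How high is the climb to the saddle point? The setting, unless another is named: electronic energy, ωB97M-V/def2-TZVP//B3LYP-D3(BJ)/def2-SVP, the gas phase, with a barrier measured from the separated molecules. For this step the calculation arrives at a 10.7 kcal/mol barrier at ωB97M-V/def2-TZVP//B3LYP-D3(BJ)/def2-SVP in the gas phase, in electronic energy, above the separated molecules. The blind forecast of 13.0 kcal/mol for the barrier in electronic energy above the separated molecules at ωB97M-V/def2-TZVP//B3LYP-D3(BJ)/def2-SVP in the gas phase lies 2.3 kcal/mol over the calculated value.

The separated molecules are one starting point of the count, and the complex that the two partners form is another. Taken from that complex, the same saddle point stands at a 13.8 kcal/mol barrier at ωB97M-V/def2-TZVP//B3LYP-D3(BJ)/def2-SVP in the gas phase, in electronic energy, above the complex of the two partners. The distance between the two starting points can also be read at the level of the geometries. Counted from the complex of the two partners the barrier in electronic energy at B3LYP-D3(BJ)/def2-SVP in the gas phase is 5.2 kcal/mol higher than counted from the separated molecules. One caution: in a basis of this size each partner borrows the other's basis functions once the two are close, which lowers the complex and the transition state by a few kcal/mol against the separated molecules (basis-set superposition).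

The same geometries can then be carried to other levels. Side by side, the barrier in electronic energy above the separated molecules in the gas phase, always with the saddle point and the minima on both sides as optimised at B3LYP-D3(BJ)/def2-SVP, comes to 7.1 kcal/mol at B3LYP-D3(BJ)/def2-SVP, 8.1 kcal/mol at M06-2X/6-31G(d), 11.5 kcal/mol at M06-2X/def2-TZVP, 10.9 kcal/mol at ωB97X-D/6-311+G(d,p) and 10.7 kcal/mol at ωB97M-V/def2-TZVP. Against the level of the geometries, going from B3LYP-D3(BJ)/def2-SVP to M06-2X/def2-TZVP//B3LYP-D3(BJ)/def2-SVP, in electronic energy in the gas phase, raises the barrier, counted from the separated molecules, by 4.4 kcal/mol. The second comparison, with a range-separated functional, runs the same way: going from B3LYP-D3(BJ)/def2-SVP to ωB97X-D/6-311+G(d,p)//B3LYP-D3(BJ)/def2-SVP, in electronic energy in the gas phase, raises the barrier, counted from the separated molecules, by 3.8 kcal/mol.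

Solvent comes last, through continuum models applied at the level of the geometries. Going from the gas phase to a conductor-like polarizable continuum model of acetonitrile at B3LYP-D3(BJ)/def2-SVP, in electronic energy, raises the barrier, counted from the separated molecules, by 1.9 kcal/mol. With the second model of that solvent, going from the gas phase to the SMD (solvation model based on density) continuum model of acetonitrile at B3LYP-D3(BJ)/def2-SVP, in electronic energy, moves the barrier, counted from the separated molecules, by 0.8 kcal/mol: the two values count as about the same. For the other solvent on hand, going from the gas phase to the SMD (solvation model based on density) continuum model of toluene at B3LYP-D3(BJ)/def2-SVP, in electronic energy, moves the barrier, counted from the separated molecules, by 0.0 kcal/mol: the two values count as about the same.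

Where does the step lead? The calculation yields a -53.4 kcal/mol reaction energy at B3LYP-D3(BJ)/def2-SVP in the gas phase, in electronic energy, between the minima at the two ends of the path. The step has a -57.5 kcal/mol reaction energy at ωB97M-V/def2-TZVP//B3LYP-D3(BJ)/def2-SVP in the gas phase, in electronic energy, between the minima at the two ends of the path. It likewise shows a -60.5 kcal/mol reaction energy at ωB97M-V/def2-TZVP//B3LYP-D3(BJ)/def2-SVP in the gas phase, in electronic energy, between the separate, relaxed molecules of the two sides. The blind forecast of -45.0 kcal/mol for the reaction energy in electronic energy between the separate, relaxed molecules of the two sides at ωB97M-V/def2-TZVP//B3LYP-D3(BJ)/def2-SVP in the gas phase lies 15.5 kcal/mol over the calculated value.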